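I read the drawing first: `C[N:8](N)[CH2:3]C.N[CH:7]=[O:9]>>C[N:8](N)[CH:7](N)[O:9][CH2:3]C`. N8 carries three groups: a methyl group, an amino group and an ethyl group. C3 is the methylene carbon of that ethyl group, so C3 sits right on N8. C7 is a carbonyl carbon. It carries an amino group and a hydrogen, and O9 sits on it through a double bond. Nothing carries a formal charge as drawn.

Now the product side. C7 has four neighbours there: N8, O9, its amino group and its hydrogen. O9 carries the ethyl group through C3. N8 keeps its methyl group and its amino group. So I can list the changes. N8-C7 forms. C3-O9 forms. C3-N8 breaks. C7-O9 drops to a single bond. The ethyl group has moved from nitrogen to oxygen. At the transition state the reacting atoms N8, C7, O9 and C3 form a ring of four atoms.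

What would one expect from these structures? One would expect N8 to add to C7. That addition should leave N8 positive and O9 negative. The ethyl group would then have to pass from N8 to O9. The forecaster reasoned that O9 would have to attack C3 from the back while C3 was still bound to N8. It thought the angles of so small a ring would be poor for that. It concluded that this transfer would be the hard part of the step. The forecaster reasoned that the positive charge on N8 would weaken C3-N8 before O9 came close enough to bond to C3. It expected C3-N8 to change before C3-O9. It expected a late transition state. There N8-C7 should be essentially made and the ethyl group largely detached from N8. One would expect the path to run in two stages. The addition would be the first stage, and the ethyl shift would be the second.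

Now I go to the calculation. What follows is electronic energy at B3LYP-D3(BJ)/def2-SVP in the gas phase wherever nothing else is named, with each barrier counted from the complex of the two partners. The bond orders are of Wiberg's kind, in the IAO basis and the charges are IAO charges.

Three bonds are what I watch: N8-C7, C3-O9 and C3-N8. I take the opening of the stretch in which they change. There I check where the atoms stand. At 1% of the stretch of the path in which the bonds change the electronic energy at B3LYP-D3(BJ)/def2-SVP in the gas phase is 10.4 kcal/mol above the complex of the two partners, with N8-C7 at 2.28 Å (bond order 0.15), C3-O9 at 2.91 Å (0.00), C3-N8 at 1.46 Å (0.98).

I commit to those values and move on. Next I want the same three bonds around the middle of the stretch. What does N8 hold there, and what does C3 hold? At 49% of that stretch the energy is 44.6 kcal/mol, with N8-C7 at 1.68 Å (bond order 0.61), C3-O9 at 2.42 Å (0.04), C3-N8 at 1.80 Å (0.80). The point at 49% of that stretch is not the path's end: its energy stands 29.3 kcal/mol above the minimum at the product end of the path. The calculation gives a reaction energy of 15.3 kcal/mol in electronic energy between the minima at the two ends of the path at B3LYP-D3(BJ)/def2-SVP in the gas phase.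

Where is the top of the climb? The transition state lies at 74% of the stretch of the path in which the bonds change. How high does that saddle point stand? Its height comes out as a 70.8 kcal/mol barrier in electronic energy above the complex of the two partners at B3LYP-D3(BJ)/def2-SVP in the gas phase. Beside that value I set a 72.9 kcal/mol barrier in electronic energy above the complex of the two partners at ωB97M-V/def2-TZVP//B3LYP-D3(BJ)/def2-SVP in the gas phase. The blind forecast of 50.0 kcal/mol for the barrier in electronic energy above the complex of the two partners at B3LYP-D3(BJ)/def2-SVP in the gas phase was 20.8 kcal/mol too low.

Next, the position of the saddle point: the blind forecast that the transition state would be late holds: judged by how far the bond changes have come, the transition state is late.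

Do the bonds change together or one after the other? I take each bond at C3 in turn against the new bond at N8. Along the path N8-C7 changes before C3-N8. Along the path N8-C7 changes before C3-O9. On the shape of the path, the blind forecast that the path would run in two stages does not hold: along the path the bonds change in one stage.

One question remains for the two bonds at C3. The forecast that C3-N8 would change before C3-O9 along the path has the numbers leaning its way: the bond orders around the middle of the stretch put C3-N8 ahead, though the lead is not wide enough on every measure for a firm call.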